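Which bonds have to be made and broken in `O=[C:2]1[C@@H:4]2C[C@@H](Oc3ccccc3)[C@@H:9]([CH:8]=[CH:3]2)[O:5]1>>O=[C:2]=[O:5].c1ccc(O[C@@H]2C[CH:4]=[CH:3][CH:8]=[CH:9]2)cc1`, and between which labelled atoms?

The step drawn here, read from left to right, is a retro-Diels-Alder loss of carbon dioxide from the bicyclic adduct of a 2-pyrone and an alkene.

C4-C2 and C9-O5 break. No new bond joins two atoms that were apart on the left, and every new bond on the product side is a second bond between atoms that were already neighbours.

What is the molecule on the left? It is a bicyclic lactone with C4 and C9 as its bridgeheads. Three bridges of two atoms each link them. One is the lactone bridge of C2 and O5, in which C2 also carries the carbonyl oxygen. One is C3 and C8, joined by a double bond. The third is a methylene bonded to C4 and a ring carbon bonded to C9.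

What stands on the right? There are two molecules. One is carbon dioxide, made of C2, O5 and the former carbonyl oxygen. The other is a six-membered carbocycle that contains C4, C3, C8 and C9 in a row, along with the methylene and the ring carbon of the third bridge.

What becomes of the bonds that stay? O5-C2 rises to a double bond. C4-C3 rises to a double bond, C8-C9 rises to a double bond, and C3-C8 drops to a single bond.

What stands at the reacting atoms? C4 and C9 each bear one hydrogen. The phenoxy group is attached through its oxygen to the ring carbon bonded to C9, and the methylene bonded to C4 has only hydrogens besides its ring bonds.

Electronic energies in the gas phase are used throughout; both levels are run on one set of geometries, from B3LYP-D3(BJ)/def2-SVP; each reaction energy is taken between the separate, relaxed molecules of the two sides.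

This step's reaction energy is -2.7 kcal/mol at M06-2X/def2-TZVP and -1.4 kcal/mol at ωB97M-V/def2-TZVP: the reaction energy shifts by +1.3 kcal/mol.

For this class (384 counted steps), the median shift is +1.8 kcal/mol, with eight of ten between +1.4 kcal/mol and +2.4 kcal/mol; this step is among those counted and lies under that span.

For a further step in this class, the class's rule gives that step's reaction energy at ωB97M-V/def2-TZVP as the one at M06-2X/def2-TZVP plus 1.8 kcal/mol, allowing 0.6 kcal/mol, as far as that span reaches from the median; that margin is on the change of level alone.

Applied to this step, the rule turns -2.7 kcal/mol into -0.9 kcal/mol (plus 1.8 kcal/mol), where ωB97M-V/def2-TZVP gives -1.4 kcal/mol; the two values lie 0.5 kcal/mol apart, inside the margin; since the margin is the span's longer side, a step beyond the end nearer the median can still lie inside it.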